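I write the step down as drawn: `OC(=O)[C@@H](CO)[C@H]1O[C@](C)(CC1)[CH:2]=[CH2:8].[C:3](C1CCCCC1)#[N+:9][O-:6]>>C(O)[C@H](C(=O)O)[C@@H]1CC[C@@](C)(O1)[C@H:2]1[CH2:8][C:3](=[N:9][O:6]1)C1CCCCC1`.

The forecaster thought that C8-C3 and C2-O6 would form in one step, and that they would not form equally fast.

Read left to right, the step is a cycloaddition of a nitrile oxide to a terminal alkene.

I read the drawing now. The substrate carries the vinyl group, with C2 as its internal carbon and C8 as its terminal methylene. The cyclohexyl nitrile oxide has C3, N9 and O6 in a row, and C3 bears the cyclohexyl ring. Two bonds form, C8-C3 and C2-O6. C8-C2 falls to a single bond. C3-N9 is drawn as a triple bond in the reactant and as a double bond in the product. That is all I take from the drawing.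

Now the lengths. The forecaster expected both contacts to be those of early forming bonds. The forecaster reasoned that the carbon-carbon bond would be ahead, with good overlap at the terminus. It thought that C2 would sit next to a quaternary ring carbon carrying a methyl group and the ring oxygen. That neighbour should hold O6 somewhat further away. The forecaster judged the C2-O6 contact to be the longer of the two.

Now the height. The forecaster reasoned that bending the linear dipole would be the main cost. It thought that the alkyl group on the dipole and the branched allylic centre would add to that cost. It reasoned that contact between the two partners would pay some of it back. It assumed that the hydroxyl or acid groups might help the developing negative oxygen if the chain could reach it. The forecaster concluded that these attractions would pull the number down.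

I turn to the calculation.

Behind the energies and coordinates stands a neural network potential, OrbMol v2. The potential approximates ωB97M-V/def2-TZVPD. Geometries and energies both include a correction from a small network trained on similar steps at the potential's target DFT level.

The measure is gas-phase electronic energy, from the separated molecules.

I take the height at once. The calculation arrives at a barrier of 8.3 kcal/mol. The blind forecast of 12.0 kcal/mol for the barrier lies 3.7 kcal/mol over the calculated value. The barrier rests on a single initial conformer.

Next comes a reaction energy of -53.8 kcal/mol between the separate, relaxed molecules of both sides.

Now the bonds themselves. The charges and the Wiberg bond orders are those of GFN2-xTB. The two forming bonds show a C8-C3 bond order of 0.26 at the saddle point and a C2-O6 bond order of 0.17. Beside them stand a C8-C2 bond order of 1.70, a C3-N9 bond order of 2.11 and an N9-O6 bond order of 1.35.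

I want the finished bonds as a yardstick. The product shows a C8-C3 length of 1.51 Å at the path's end and C2-O6 measuring 1.44 Å at the product end.

Back to the saddle point, and I take the carbon-carbon contact. The optimised structure shows C8-C3 measuring 2.17 Å at the saddle. The forecast of 2.21 Å for C8-C3 is 0.04 Å longer than the calculated value.

One contact remains, the carbon-oxygen one. The same picture has C2-O6 of length 2.33 Å in the transition structure. The guess of 2.38 Å for C2-O6 is 0.05 Å longer than the calculated value.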